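`CS[C:4](=[S:5])[O:7][CH2:8][CH2:6]c1cccc(Cl)c1`

How does H6 get from C6 over to S5 in this step, and how high is the way there?

C4 carries a methylthio group, the doubly bonded S5 and O7. O7 leads on to the methylene carbon C8, and C8 is joined to C6, which holds H6 and a benzene ring with chlorine in the meta position. Here is the step as drawn: `CS[C:4](=[S:5])[O:7][CH2:8][CH2:6]c1cccc(Cl)c1>>CS[C:4]([SH:5])=[O:7].Clc1cccc([CH:6]=[CH2:8])c1`. The step drawn here, read from left to right, is a Chugaev elimination.

Read the two sides against each other. H6-S5 forms, while H6-C6 and C8-O7 break. C6-C8 rises to a double bond, O7-C4 rises to a double bond, and C4-S5 drops to a single bond. At the transition state the reacting atoms form a ring of six atoms.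

Before any numbers, here is what one would expect from the structures. The forecaster pictured one cyclic shift of six atoms, with one transition state and no intermediate. The forecaster reasoned that the aryl ring on C6 would steady the carbon losing H6. It reasoned that H6-C6 should stretch first and that S5 should then capture H6. It expected the transition state to sit in the centre of the path. The forecaster thought the ring on C6 should lower the cost against a plain alkyl chain, and it guessed a value for the barrier.

Now let us walk the path, with two conventions in hand. Unless the sentence names something else, read every energy as electronic energy at B3LYP-D3(BJ)/def2-SVP in the gas phase and every barrier as measured from the minimum at the reactant end of the path. By bond order is meant the Wiberg bond order in the IAO basis.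

Keep your eye on H6-S5, H6-C6 and C8-O7: 23% of the way along the stretch of the path in which the bonds change, the electronic energy at B3LYP-D3(BJ)/def2-SVP in the gas phase lies 28.8 kcal/mol above the minimum at the reactant end of the path; H6-S5 measures 2.04 Å (bond order 0.10), H6-C6 measures 1.11 Å (0.80), C8-O7 measures 1.74 Å (0.72).

Where does the transition state lie? The transition state lies at 50% of the stretch of the path in which the bonds change. The blind forecast that the transition state would be central holds: judged by how far the bond changes have come at the transition state, 46% on average (under 40% early, over 60% late), the transition state is central; the per cent of the stretch says where it lies on the way, which is another measure. Regarding the form of the path, the blind forecast that the path would run in one stage holds: the path has a single stage.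

Do the bonds change together or one after the other? H6-C6 has made half of its change by 53% of the stretch of the path in which the bonds change; H6-S5 has made half of its change by 55% of that stretch; C8-O7 has made half of its change by 46% of that stretch. The blind forecast that H6-C6 would change before H6-S5 along the path stays open: the calculation does not settle it.

How high does the transition state stand? The calculation has a barrier that comes to 43.6 kcal/mol in electronic energy above the minimum at the reactant end of the path at ωB97M-V/def2-TZVP//B3LYP-D3(BJ)/def2-SVP in the gas phase. Beside that barrier stands a barrier that comes to 37.8 kcal/mol in electronic energy above the minimum at the reactant end of the path at B3LYP-D3(BJ)/def2-SVP in the gas phase. The blind forecast of 32.0 kcal/mol for the barrier in electronic energy above the minimum at the reactant end of the path at B3LYP-D3(BJ)/def2-SVP in the gas phase lies 5.8 kcal/mol under the calculated value.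

Now return to H6-S5, H6-C6 and C8-O7: 95% of the way along the stretch of the path in which the bonds change, the electronic energy at B3LYP-D3(BJ)/def2-SVP in the gas phase lies 18.8 kcal/mol above the minimum at the reactant end of the path; H6-S5 measures 1.35 Å (bond order 0.91), H6-C6 measures 1.94 Å (0.05), C8-O7 measures 2.31 Å (0.05). The point at 95% of that stretch is not the path's end: its energy stands 15.1 kcal/mol above the minimum at the product end of the path. The step has a 3.7 kcal/mol reaction energy in electronic energy between the minima at the two ends of the path at B3LYP-D3(BJ)/def2-SVP in the gas phase.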